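In `CCOC(=O)[C@:1]1(CC)[CH2:2][C:8](=O)[O:5]1>>CCOC(=O)[C:1](CC)=[CH2:2].O=[C:8]=[O:5]` the bonds to account for are C2-C8 and C1-O5: both break, and none forms between atoms that start apart.

The step drawn here, read from left to right, is a loss of carbon dioxide from a beta-lactone ([2+2] cycloreversion to an alkene).

The reactant `CCOC(=O)[C@:1]1(CC)[CH2:2][C:8](=O)[O:5]1` has a four-membered ring made of C1, C2, C8 and O5. C1 is a stereocentre, bonded to the ring atoms C2 and O5, to an ethyl group and to the carbonyl carbon of an ethyl ester group. C2 is a ring methylene with two hydrogens, set between C1 and C8. C8 is a ring carbonyl carbon: it carries an oxygen outside the ring and is bonded to C2 and O5. O5 bridges C8 and C1.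

On the alkene side, `CCOC(=O)[C:1](CC)=[CH2:2]`, C2-C1 rises to a double bond. C2 is now a methylene end, and C1, no longer a stereocentre, carries the ethyl group and the ester group. On the other side, `O=[C:8]=[O:5]`, O5-C8 rises to a double bond, and C8 ends up with two doubly bonded oxygens, O5 and the carbonyl oxygen it already had.

The geometries are those optimised in the gas phase, and a solvent model enters by single-point energies on them; every barrier is taken from the reactant at its lowest located minimum; barriers are told in electronic energy, at B3LYP-D3(BJ)/def2-SVP.

The barrier of this step is 34.6 kcal/mol in the gas phase, 32.8 kcal/mol in a conductor-like polarizable continuum model of acetonitrile; that makes a shift of -1.8 kcal/mol.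

In the class as counted, 172 steps, this change of medium moves the barrier by -4.1 kcal/mol in the median; -6.8 kcal/mol to -0.6 kcal/mol covers eight of ten steps; this step belongs to those counted and lies within that span.

Turning to a further step of this class, the barrier in the gas phase less 4.1 kcal/mol serves as the estimate of the one in the conductor-like model of acetonitrile; the margin on that is 3.5 kcal/mol, the farthest that the span runs from its median; such a margin leaves the continuum model's own error aside; with 3.5 kcal/mol of margin on 4.1 kcal/mol, eight cases of ten share the sign of the shift, while its size runs from -6.8 kcal/mol to -0.6 kcal/mol.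

This step's barrier by the rule is 34.6 kcal/mol less 4.1 kcal/mol, which is 30.5 kcal/mol, beside 32.8 kcal/mol computed in the conductor-like model of acetonitrile, so that 2.3 kcal/mol lies between the two, inside the margin; had nothing been taken off, only 1.8 kcal/mol would lie between the two: this step is served better without the rule.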